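In `C1CC[CH:7]=[N+:5]([O-:1])C1.C[N:3]=[CH2:2]>>C[N:3]1[C@H:7]2CCCC[N:5]2[O:1][CH2:2]1`, C7-N3 forms, O1-C2 forms, C7-N5 drops to a single bond and N3-C2 drops to a single bond. As drawn, from left to right, this step is a 1,3-dipolar cycloaddition of a nitrone to an imine.

What is the nitrone here? It is `C1CC[CH:7]=[N+:5]([O-:1])C1`, a ring of six atoms made up of N5, C7 and four methylene carbons. N5 carries the formal positive charge and holds O1, which carries the formal negative charge. C7 is joined to N5 by the double bond, and its other two neighbours are a hydrogen and a ring methylene. N5 also holds a ring methylene, at the other end of that chain.

What is the imine? It is `C[N:3]=[CH2:2]`, an open chain of three heavy atoms. C2 is a methylene end, with two hydrogens and no other group. N3 is joined to C2 by the double bond and carries a methyl group.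

Which atoms meet? The labels pair C7 of the nitrone with N3 of the imine, and O1 of the nitrone with C2 of the imine. The carbon end of the nitrone thus takes the nitrogen of the imine, and the oxygen end takes the methylene carbon.

Does any bond break outright? None does as drawn. Each of the two former double bonds remains as a single bond in the product.

What does the product look like? It is `C[N:3]1[C@H:7]2CCCC[N:5]2[O:1][CH2:2]1`, with two rings that share the C7-N5 bond. One is the ring of six atoms carried over from the nitrone. The other has five atoms, and going round it one meets O1, C2, N3, C7 and N5. In it C2 is a methylene between O1 and N3, N3 keeps its methyl group, and C7 keeps its hydrogen and its ring methylene. C7 is a stereocentre as drawn. The formal charges on N5 and O1 are gone from the drawing, and the bond O1-N5 is drawn single on both sides.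

What shape do the reacting atoms take at the saddle point? O1, C2, N3, C7 and N5 form a ring of five atoms there, and the shape is exo.

Energies are electronic, at B3LYP-D3(BJ)/def2-SVP in the gas phase, counted from the complex of the two partners; how far a bond has come means the share made of its change in Wiberg bond order between the path's two ends. The step has a barrier of 13.7 kcal/mol and a reaction energy of -16.7 kcal/mol. The saddle point has C7-N3 at 2.05 Å (bond order 0.40) and O1-C2 at 1.95 Å (bond order 0.45).

The 39 steps of its class, computed alike, have a median of 44% for how far the two forming bonds have come at the saddle point, and eight of ten lie between 39% and 47%; here it is 44% on the mean: this step lies inside that span. Halved at the median of their reaction energies, -12.6 kcal/mol, these steps show a median of 43% at the saddle points of the more downhill half and of 46% in the other half: in this class the bonds have come less far at the saddle points of the more downhill steps; this step is of the more downhill half. Three classes, computed alike and ordered by their median reaction energies, each with that median and, behind it, the median of how far the bonds have come at its saddle points: a ring closure of an N-acyl nitrile imine to a 1,3,4-oxadiazole, 44 steps: -31.9 kcal/mol, 16%; this step's class, 39 steps: -12.6 kcal/mol, 44%; a [2,3]-sigmatropic rearrangement of a propargylic sulfenate to an allenyl sulfoxide, 34 steps: +4.2 kcal/mol, 50%. Within 5 points of the median of this step's class: there lie eight of ten or more of its steps, and so much a next step of the class has to allow for; less far the more downhill that next step is. At the more reliable ωB97M-V/def2-TZVP the median reaction energy for the ring closure of an N-acyl nitrile imine to a 1,3,4-oxadiazole would be about -41 kcal/mol in place of -31.9 kcal/mol. At ωB97M-V/def2-TZVP the median reaction energy for the [2,3]-sigmatropic rearrangement of a propargylic sulfenate to an allenyl sulfoxide would be about -4 kcal/mol in place of +4.2 kcal/mol, so over half of the steps counted for it are downhill, not uphill.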